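I start from the drawing: `C[C@@H:3](c1ccc(F)cc1)[CH2:8][O:2][CH:4]=[O:7]>>C[C:3](c1ccc(F)cc1)=[CH2:8].[O:2]=[CH:4][OH:7]`. C3 carries a methyl group, a para-fluorophenyl ring and H3. Its neighbour C8 is a methylene carbon bound to O2. O2 is bound to the formyl carbon C4, and C4 carries O7 as its carbonyl oxygen. On the right I see an alkene and an acid.

The step drawn here, read from left to right, is an ester pyrolysis (syn elimination of an acid from a carboxylic or carbonic ester).

Now I list the changes. H3-O7 forms. H3-C3 breaks. C8-O2 breaks. C3-C8 rises to a double bond. O2-C4 rises to a double bond. C4-O7 drops to a single bond. H3 moves from C3 to O7. At the transition state the atoms H3, C3, C8, O2, C4 and O7 form a ring of six.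

The forecaster argued that the barrier would come from stretching a carbon-hydrogen bond that it mistook for an unactivated one, though H3-C3 is benzylic. It expected the ring and the methyl group on C3 to lower that barrier. It reasoned that the new double bond would be conjugated with the ring. The forecaster expected H3-C3 to change before H3-O7. It thought that H3 would travel to O7 ahead of the rupture of C8-O2. The forecaster pictured a central transition state. It expected one stage and one transition state on the path.

Now I walk the path from the reactant end. Energies are given in electronic energy at B3LYP-D3(BJ)/def2-SVP in the gas phase, unless something else is named, and a barrier is counted from the minimum at the reactant end of the path. The bond orders are of Wiberg's kind, in the IAO basis and the charges are IAO charges. The bond to watch here is C8-O2. At 50% of the stretch of the path in which the bonds change the electronic energy at B3LYP-D3(BJ)/def2-SVP in the gas phase is 42.3 kcal/mol above the minimum at the reactant end of the path, with H3-O7 at 1.57 Å (bond order 0.12), H3-C3 at 1.11 Å (0.73), C8-O2 at 1.88 Å (0.66).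

Where does the transition state lie? The transition state comes at 67% of the stretch of the path in which the bonds change. The height of that point is my next number. The calculation gives a barrier in electronic energy above the minimum at the reactant end of the path at ωB97M-V/def2-TZVP//B3LYP-D3(BJ)/def2-SVP in the gas phase that comes to 53.8 kcal/mol. Beside it stands a barrier in electronic energy above the minimum at the reactant end of the path at B3LYP-D3(BJ)/def2-SVP in the gas phase that comes to 49.0 kcal/mol. The blind forecast of 42.0 kcal/mol for the barrier in electronic energy above the minimum at the reactant end of the path at B3LYP-D3(BJ)/def2-SVP in the gas phase was 7.0 kcal/mol too low.

How far have the bonds come there? The blind forecast that the transition state would be central holds: judged by how far the bond changes have come at the transition state, 51% on average (under 40% early, over 60% late), the transition state is central; the per cent of the stretch says where it lies on the way, which is another measure.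

Three bonds to check now: H3-O7, H3-C3, C8-O2. H3-O7 reaches half of its change at 69% of the stretch of the path in which the bonds change. H3-C3 reaches half of its change at 67% of that stretch. C8-O2 reaches half of its change at 63% of that stretch. The guess that H3 would travel to O7 ahead of the rupture of C8-O2 does not hold: C8-O2 reaches half of its change first. On the sequence of H3-C3 and H3-O7, the blind forecast that H3-C3 would change before H3-O7 along the path stays open: the calculation does not settle it.

How many stages does the path have? The forecast that the path would run in one stage holds: the path has a single stage.

Then I read H3-O7 and H3-C3 once more. At 94% of the stretch of the path in which the bonds change the electronic energy at B3LYP-D3(BJ)/def2-SVP in the gas phase is 31.1 kcal/mol above the minimum at the reactant end of the path, with H3-O7 at 0.99 Å (bond order 0.74), H3-C3 at 1.78 Å (0.08), C8-O2 at 2.19 Å (0.08). The point at 94% of that stretch is not the path's end: its energy stands 23.8 kcal/mol above the minimum at the product end of the path. The step has a 7.3 kcal/mol reaction energy in electronic energy between the minima at the two ends of the path at B3LYP-D3(BJ)/def2-SVP in the gas phase.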